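`C/[N+:5]([O-:6])=[CH:2]/c1cccc(Cl)c1.CC(=O)[C:3]#[CH:4]`

C2 carries a hydrogen and the chlorophenyl ring, and a double bond joins it to N5. N5 bears a methyl group and O6, with a formal plus charge on N5 and a formal minus charge on O6. In the other molecule a triple bond joins C3 and C4; C3 carries the acetyl group and C4 a hydrogen.

The step as drawn: `C/[N+:5]([O-:6])=[CH:2]/c1cccc(Cl)c1.CC(=O)[C:3]#[CH:4]>>CC(=O)[C:3]1=[CH:4][O:6][N:5](C)[C@@H:2]1c1cccc(Cl)c1`.

The step drawn here, read from left to right, is a 1,3-dipolar cycloaddition of a nitrone to an alkyne.

Two bonds form, C2-C3 and O6-C4. C2-N5 drops to a single bond, and the triple bond ends up as the double bond of the product ring. That ring has five members: C2, C3, C4, O6 and N5.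

Before any numbers, the forecaster's reasoning. The forecaster reasoned that the acetyl group should activate the alkyne strongly and narrow the gap between the frontier orbitals, and that this should bring the barrier down. For the overall energy, the forecaster reasoned that trading two pi bonds for two new single bonds should make the step clearly exothermic. It thought that conjugation of the acetyl group with the new ring double bond should partly offset what the two molecules give up.

Now, how high is the climb? The setting, unless another is named: electronic energy, ωB97M-V/def2-TZVP//B3LYP-D3(BJ)/def2-SVP, the gas phase, with a barrier measured from the separated molecules.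

Bare electronic energy comes first: the calculation finds an 8.1 kcal/mol barrier above the separated molecules, in electronic energy at ωB97M-V/def2-TZVP//B3LYP-D3(BJ)/def2-SVP in the gas phase. On this climb, the blind forecast of 17.0 kcal/mol for the barrier in electronic energy above the separated molecules at ωB97M-V/def2-TZVP//B3LYP-D3(BJ)/def2-SVP in the gas phase turned out 8.9 kcal/mol too high.

Adding zero-point energy gives a 9.1 kcal/mol barrier above the separated molecules, in electronic energy with zero-point energy at ωB97M-V/def2-TZVP//B3LYP-D3(BJ)/def2-SVP in the gas phase.

Note to self: the enthalpy of activation is the heat content of the saddle point minus that of the starting molecules, meaning electronic energy plus zero-point energy plus the thermal energy of motion and the pressure-volume term. Here that quantity comes to an 8.7 kcal/mol barrier above the separated molecules, in enthalpy at ωB97M-V/def2-TZVP//B3LYP-D3(BJ)/def2-SVP in the gas phase.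

Free energy stands at a 21.5 kcal/mol barrier above the separated molecules, in free energy (harmonic, 1 atm) at ωB97M-V/def2-TZVP//B3LYP-D3(BJ)/def2-SVP in the gas phase. Treating the low modes after Grimme gives a 22.8 kcal/mol barrier above the separated molecules, in free energy (low modes after Grimme, 1 atm) at ωB97M-V/def2-TZVP//B3LYP-D3(BJ)/def2-SVP in the gas phase. Changing the standard state gives a 19.6 kcal/mol barrier above the separated molecules, in free energy (harmonic, 1 M) at ωB97M-V/def2-TZVP//B3LYP-D3(BJ)/def2-SVP in the gas phase and a 20.9 kcal/mol barrier above the separated molecules, in free energy (low modes after Grimme, 1 M) at ωB97M-V/def2-TZVP//B3LYP-D3(BJ)/def2-SVP in the gas phase.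

Next question: where does the count start? The same saddle point also stands at a 17.4 kcal/mol barrier above the complex of the two partners, in electronic energy at ωB97M-V/def2-TZVP//B3LYP-D3(BJ)/def2-SVP in the gas phase. In free energy it stands at an 18.6 kcal/mol barrier above the complex of the two partners, in free energy (harmonic, 1 atm) at ωB97M-V/def2-TZVP//B3LYP-D3(BJ)/def2-SVP in the gas phase.

How far apart do the two starting points lie? Counted from the complex of the two partners the barrier in electronic energy at B3LYP-D3(BJ)/def2-SVP in the gas phase is 11.5 kcal/mol higher than counted from the separated molecules. The depth of the complex is no sharp number here: in a double-zeta basis close partners borrow each other's basis functions, and that lowers both the complex and the transition state by a few kcal/mol against the separated molecules.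

Last question: where does the step lead?

The path closes with a reaction energy that comes to -45.1 kcal/mol between the minima at the two ends of the path, in electronic energy at ωB97M-V/def2-TZVP//B3LYP-D3(BJ)/def2-SVP in the gas phase.

The same minima give a reaction energy that comes to -41.6 kcal/mol between the minima at the two ends of the path, in electronic energy at B3LYP-D3(BJ)/def2-SVP in the gas phase.

The two sides show a reaction energy that comes to -54.7 kcal/mol between the separate, relaxed molecules of the two sides, in electronic energy at ωB97M-V/def2-TZVP//B3LYP-D3(BJ)/def2-SVP in the gas phase.

The blind forecast of -42.0 kcal/mol for the reaction energy in electronic energy between the separate, relaxed molecules of the two sides at ωB97M-V/def2-TZVP//B3LYP-D3(BJ)/def2-SVP in the gas phase turned out 12.7 kcal/mol too high.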